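The question is how the para and meta cycloadditions of a trifluoromethyl diene with a dicyano alkene compare at their transition states.

The answer starts from the structures as drawn. In `FC(F)(F)[C:5]([CH:9]=[CH2:4])=[CH2:7]` the trifluoromethyl group sits on C5, an inner carbon of the diene. C5 carries the methylene end C7 directly, and it reaches the other methylene end C4 through C9, which bears a hydrogen. In `N#C[C:8](C#N)=[CH2:1]` both cyano groups sit on C8, and its partner C1 is a bare methylene. The diene offers two different ends, C4 and C7, and the alkene offers two different ends, C1 and C8, so two pairings exist.

The para path joins C4 to C8 and C7 to C1: `FC(F)(F)[C:5]([CH:9]=[CH2:4])=[CH2:7].N#C[C:8](C#N)=[CH2:1]>>N#C[C:8]1(C#N)[CH2:4][CH:9]=[C:5](C(F)(F)F)[CH2:7][CH2:1]1`. The meta path joins C4 to C1 and C7 to C8: `FC(F)(F)[C:5]([CH:9]=[CH2:4])=[CH2:7].N#C[C:8](C#N)=[CH2:1]>>N#C[C:8]1(C#N)[CH2:7][C:5](C(F)(F)F)=[CH:9][CH2:4][CH2:1]1`. Each path forms two new bonds and closes a six-membered ring. In both, C9-C5 rises to a double bond, while C4-C9, C5-C7 and C8-C1 each drop to a single bond. In the para product two atoms lie between C5 and C8 on either way round the ring; in the meta product C7 alone lies between them on one way.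

The forecaster reasoned that the alkene would be strongly polarized and that the bond to C1 would form well ahead of the bond to C8. The choice should then lie between C4 and C7 as the diene end for that early bond. The forecaster reasoned that the trifluoromethyl group would act as an inductive acceptor on C5. An early bond from C7 to C1 would place a deficient allyl end directly on C5, and the forecaster expected the acceptor to destabilize that. An early bond from C4 to C1 should leave the trifluoromethyl carbon in the middle of the allyl fragment. The forecaster thought that the group would shrink the coefficient at C7 and leave C4 as the better end for the early bond. The forecaster expected that the meta path would have the lower barrier.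

What follows is electronic energy at ωB97M-V/def2-TZVP on geometries from B3LYP-D3(BJ)/def2-SVP in the gas phase, with each barrier counted from the separated molecules, wherever nothing else is named. Turning to the two barriers: the blind forecast that the meta path would have the lower barrier does not hold: the barrier in electronic energy above the separated molecules at ωB97M-V/def2-TZVP//B3LYP-D3(BJ)/def2-SVP in the gas phase on the meta path, 14.9 kcal/mol, and that on the para path, 14.7 kcal/mol, are about the same.

The transition states come next, with each new bond taken on its own. Bond orders are Wiberg bond orders in the IAO basis, at B3LYP-D3(BJ)/def2-SVP. At each transition state the reacting atoms form a ring of six atoms. On the para path the saddle point shows 2.66 Å for C4-C8 and 2.02 Å for C7-C1 at the para transition state. C7-C1 stands at 48% of its change in bond order, and C4-C8 stands at 19% of its change in bond order. The meta saddle point shows 2.02 Å for C4-C1 and 2.61 Å for C7-C8 at the meta transition state. C4-C1 stands at 49% of its change in bond order, and C7-C8 stands at 21% of its change in bond order.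

For the verdict, the two barriers stand from their common zero. The barrier in electronic energy above the separated molecules at ωB97M-V/def2-TZVP//B3LYP-D3(BJ)/def2-SVP in the gas phase of the para path and that of the meta path lie 0.2 kcal/mol apart, which counts as about the same. On that gap, the para path and the meta path lie too close to name a winner.

What remains is how the two saddle points are built. Taking the new bonds pairwise, at the para transition state, C4-C8 is less advanced than C7-C1, and C4-C1 is further along than C7-C8 at the meta transition state. As for the place of the saddle point along the path, the transition state is early in both paths.

The paths end in the two products `N#CC1(C#N)CC=C(C(F)(F)F)CC1` and `N#CC1(C#N)CCC=C(C(F)(F)F)C1`. For these two, the reaction energy in electronic energy between the separate, relaxed molecules of the two sides at ωB97M-V/def2-TZVP//B3LYP-D3(BJ)/def2-SVP in the gas phase on the meta path, -49.3 kcal/mol, and that on the para path, -49.4 kcal/mol, are about the same.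

Two barriers remain to be set beside these: a 7.0 kcal/mol barrier in electronic energy above the separated molecules at B3LYP-D3(BJ)/def2-SVP in the gas phase on the para path and an 8.0 kcal/mol barrier in electronic energy above the separated molecules at B3LYP-D3(BJ)/def2-SVP in the gas phase on the meta path.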